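Bonds to make and break, by atom label, in this step: `O=c1o[c:3](C(F)(F)F)[cH:8][cH:5][cH:2]1.CO[C:6]#[C:4]C>>CO[C:6]1=[C:4](C)[C@:3]2(C(F)(F)F)OC(=O)[C@H:2]1[CH:5]=[CH:8]2`. The step drawn here, read from left to right, is a Diels-Alder reaction of a 2-pyrone with an alkyne. To make: C2-C6 and C3-C4, both new carbon-carbon single bonds. To break outright: nothing; the other changes on the drawing are changes of bond order. Left side, molecule one: a six-membered ring of five carbons and one oxygen, with a carbonyl carbon between that oxygen and C2, and with two ring carbon-carbon double bonds once it is written out in alternating form. Molecule two: an open-chain alkyne, C6-C4 being its triple bond. Right side: a single bicyclic molecule. C3-C8 drops to a single bond, and C2-C5 drops to a single bond. C5-C8 rises to a double bond. C6-C4, triple on the left, is a double bond on the right. Now what sits on the four reacting carbons. C3 carries the trifluoromethyl group, C2 one hydrogen, C6 the methoxy group, C4 the methyl group. Note the pairing as drawn: C2-C6 joins the hydrogen-bearing ring carbon to the methoxy carbon, and C3-C4 joins the trifluoromethyl carbon to the methyl carbon. In the product C2 and C3 are the bridgeheads, linked by three two-atom bridges: C6-C4, C5-C8, and the carbonyl carbon with the ring oxygen. Both bridgeheads are stereocentres, each drawn with a defined configuration. The level is B3LYP-D3(BJ)/def2-SVP in the gas phase, for geometries and harmonic frequencies too; the class is one in which two molecules become one; both reaction energies are taken between the separate, relaxed molecules of the two sides, the reactant side's energy being taken off the product side's. This step has an electronic reaction energy of -44.3 kcal/mol; with zero-point energy it stands at -40.6 kcal/mol: a correction of +3.7 kcal/mol. The correction is a change in zero-point energy, the energy that every vibration keeps even at absolute zero: two molecules end as one, so free motion has turned into further vibrations, and the product side holds more zero-point energy. Whatever the class, over 22,029 computed steps in which two molecules become one, the largest with 28 non-hydrogen atoms, the median of the corrections is +4.5 kcal/mol and four in five fall between +3.4 kcal/mol and +5.6 kcal/mol; for a step whose class is not counted, that gives: electronic reaction energy plus 4.5 kcal/mol, margin 1.1 kcal/mol. That margin comes from the classes counted, most of them cycloadditions, and holds less often outside them. For the 389 steps counted in this class alone the correction has a median of +4.1 kcal/mol and spans +3.7 kcal/mol to +4.6 kcal/mol in four cases of five; this step lies at the lower end of that range. On a further step of the class the estimate of the reaction energy with zero-point energy is its electronic reaction energy plus 4.1 kcal/mol, give or take 0.5 kcal/mol, that range's farthest reach from its median; the margins told here describe the correction's spread, not the reaction energy's accuracy. On this step, by the count of molecules alone, -44.3 kcal/mol plus 4.5 kcal/mol gives -39.8 kcal/mol, 0.8 kcal/mol from the computed -40.6 kcal/mol: inside the count's margin of 1.1 kcal/mol. By the class's median, -44.3 kcal/mol plus 4.1 kcal/mol, the estimate for this step is -40.2 kcal/mol: a gap of 0.4 kcal/mol to the computed -40.6 kcal/mol, inside the class's margin of 0.5 kcal/mol; the nearer estimate is the class's.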